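How far, and which way, is the barrier of this step corrected, and what margin do I keep on a further step of its kind?

Begin with the drawing, `CC(=O)[C:6](=[O:4])[NH2:2].O[CH2:9][CH2:3][OH:10]>>CC(=O)[C:6]([OH:4])([NH2:2])[CH2:9]O.[O:10]=[CH2:3]`, where C6 is an amide carbonyl carbon that bears O4, the amino nitrogen N2 and an acetyl group, and where C9 and C3 are the two methylene carbons of ethylene glycol, each bearing a hydroxyl group.

A carbon-carbon bond forms, a hydrogen-oxygen bond forms, a carbon-carbon bond breaks, a hydrogen-oxygen bond breaks, a carbon-oxygen single bond becomes a double bond and a carbon-oxygen double bond becomes a single bond: this pattern the step shares with the other members of its class, steps that start from two molecules, all from a public data set, all recomputed at one level. For the class it counts which bonds change and which of them share an atom, nothing else in the molecules; no member has more than 10 non-hydrogen atoms.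

Now take the two molecules in turn. The amide has two carbonyl groups on neighbouring carbons, and the reacting one is the amide carbonyl, C6 with O4. The glycol has two hydroxyl groups, and the reacting one stands on C3, where O10 bears H10.

Both new bonds join the two molecules. C9-C6 forms between a glycol carbon and the amide carbon, and H10-O4 forms between a glycol hydrogen and the amide oxygen. Both bonds that break lie in the glycol: C9-C3, the bond between its two methylene carbons, and O10-H10. C3-O10 rises to a double bond, while C6-O4 drops to a single bond.

At the saddle point, six of the seven named atoms form a ring, made up of C6, O4, H10, O10, C3 and C9, with N2 outside it.

Two molecules come out of the step. One is formaldehyde, built from C3, its two hydrogens and O10. In the other, C6 carries four single-bonded neighbours: the new hydroxyl group O4-H10, the amino nitrogen N2, the acetyl group and a hydroxymethyl group attached through C9.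

In this class two molecules meet at the saddle point; its barriers here are measured from the separated molecules, at B3LYP-D3(BJ)/def2-SVP, on that level's own geometries and harmonic frequencies, each gas ideal at 1 atm, 298.15 K. Zero-point energy, thermal enthalpy and entropy all change on the way up; the first two changes, and minus the temperature times the third, make the electronic barrier a free energy of activation. This step's barrier: 61.6 kcal/mol in electronic energy, 72.7 kcal/mol in free energy; the correction is +11.1 kcal/mol. The entropy term alone comes to +13.1 kcal/mol: at the saddle point two molecules move as one unit, and free motion has turned into vibration. Counted over 109 of the class's steps, the correction has a median of +10.8 kcal/mol; the middle four fifths reach from +9.4 kcal/mol to +12.7 kcal/mol; the step told here lies inside that range. On a further step of the class add 10.8 kcal/mol to the electronic barrier and keep a margin of 1.9 kcal/mol: that held in at least four of five counted steps. Here: 61.6 kcal/mol plus 10.8 kcal/mol makes 72.4 kcal/mol, against 72.7 kcal/mol computed: 0.3 kcal/mol apart, inside the margin. On the same geometries the more reliable ωB97M-V/def2-TZVP gives this step an electronic barrier of 75.4 kcal/mol.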